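`c1coc([C:9](/[CH:8]=[CH:4]\[CH:3]=[CH2:6])=[C:1]=[O:7])n1`

Read from the structures, the oxazole ring sits on C9, joined there through the ring carbon that stands between its oxygen and its nitrogen, and C9 is also the substituted end of the ketene unit, whose central carbon C1 bears O7: `c1coc([C:9](/[CH:8]=[CH:4]\[CH:3]=[CH2:6])=[C:1]=[O:7])n1>>c1coc([C:9]2=[CH:8][CH:4]=[CH:3][CH2:6][C:1]2=[O:7])n1`. The step drawn here, read from left to right, is a six-electron ring closure of a dienylketene to a cyclohexa-2,4-dienone. C9 carries no hydrogen; its three neighbours are the oxazole ring, C1 and C8. From C8 the chain runs on as a diene: C8 and C4 are joined by a double bond, C4 and C3 by a single bond, C3 and C6 by a double bond. C9 and C3 stand cis across the double bond between C8 and C4. C8, C4 and C3 each bear one hydrogen and no other group, and C6 is a methylene end. The two ends of this six-carbon chain are C1 and C6. The one bond that forms is C1-C6, between the ketene carbon and the methylene end, and no bond breaks. C9-C8 rises to a double bond, and C4-C3 rises to a double bond. C1-C9 drops to a single bond, C8-C4 drops to a single bond, and C3-C6 drops to a single bond. New in the product is a ring of six carbons, in which C1 is a carbonyl carbon bearing O7, C6 is a ring methylene, and C9, next to the carbonyl, bears the oxazole ring. Electronic energies in the gas phase, barriers from the reactant at its lowest located minimum; both levels on geometries from B3LYP-D3(BJ)/def2-SVP. 10.8 kcal/mol at B3LYP/def2-SVP, 9.0 kcal/mol at B3LYP-D3(BJ)/def2-SVP: this step's barrier moves by -1.8 kcal/mol between the two. Over 63 steps of the class, computed alike, that change has a median of -1.8 kcal/mol; its middle eight tenths run from -3.5 kcal/mol to -1.3 kcal/mol: this step lies inside that span. Add the class's median to a barrier at B3LYP/def2-SVP: in eight of ten or more of these steps the sum lay within 1.7 kcal/mol of the barrier at B3LYP-D3(BJ)/def2-SVP; on a next step of the class allow for as much. For this step the sum is 9.0 kcal/mol and the barrier at B3LYP-D3(BJ)/def2-SVP 9.0 kcal/mol: 0.0 kcal/mol apart, within the allowance.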